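In `FC(F)(F)[C:3]#[N+:7][S-:5].C[CH:1]=[O:8]>>C[C@@H:1]1[C:3](C(F)(F)F)=[N:7][S:5][O:8]1` two bonds have to be made, C3-C1 and S5-O8, and none has to be cut outright: C1-O8 drops to a single bond, and C3-N7, drawn triple on the left, stands double on the right. The step drawn here, read from left to right, is a 1,3-dipolar cycloaddition of a nitrile sulfide to a carbonyl group. This way round is one of two ways in which these two partners could add; calculation alone does not settle which way such partners take in an experiment. The left side holds two separate molecules. One is the nitrile sulfide `FC(F)(F)[C:3]#[N+:7][S-:5]`, a linear run of three atoms, C3, N7 and S5, with a formal positive charge on N7 and a formal negative charge on S5. The other is acetaldehyde `C[CH:1]=[O:8]`, whose carbonyl group supplies C1 and O8. The right side holds one molecule, `C[C@H:1]1[O:8][S:5][N:7]=[C:3]1C(F)(F)F`, a five-membered ring of one oxygen, one sulfur, one nitrogen and two carbon atoms. This molecule is drawn with no formal charge. S5 and O8 are terminal atoms on the left, and on the right each of them has two single bonds in the ring. The trifluoromethyl group sits at C3, which has two neighbours on the left and three on the right. The methyl group sits at C1, which has three neighbours on the left and four on the right. C1 is a stereocentre in the product, and the drawing gives it one configuration. Everything here is at B3LYP-D3(BJ)/def2-SVP in the gas phase, the geometries and harmonic frequencies too; for both reaction energies the reactant side's energy is taken off the product side's: a difference between the separate, relaxed molecules of the two sides; the class is one in which two molecules become one; each species counts as an ideal gas at 1 atm, 298.15 K. For this step the calculation gives a reaction energy of -24.1 kcal/mol in electronic energy and of -6.7 kcal/mol in free energy: its correction is +17.4 kcal/mol. Two molecules end as one, so free motion has turned into vibration: the entropy term alone comes to +14.9 kcal/mol; beside the entropy term stands +2.5 kcal/mol of zero-point energy and thermal enthalpy. Across all classes, over 22,021 computed steps in which two molecules become one (none larger than 28 non-hydrogen atoms), +18.1 kcal/mol is the median correction, and from +16.1 kcal/mol to +19.7 kcal/mol lie four in five; so a step of no known class is estimated by its electronic reaction energy plus 18.1 kcal/mol, with 2.0 kcal/mol as the margin. The margin is too narrow for some kinds of joining, though, whose correction is only about 15 kcal/mol. In this one class 63 steps are counted: median correction +17.1 kcal/mol, four fifths of them between +15.7 kcal/mol and +18.1 kcal/mol; the step told here stands inside that range. The reaction energy in free energy of a further step of this class is estimated by its electronic reaction energy plus 17.1 kcal/mol, the margin being 1.4 kcal/mol (how far that range reaches from its median); both margins are on the correction between the two kinds of energy, neither on the level's own error. Here the rule by the count of molecules yields -6.0 kcal/mol and the calculation -6.7 kcal/mol: a gap of 0.7 kcal/mol, inside that rule's margin of 2.0 kcal/mol. The class's rule on this step: -24.1 kcal/mol plus 17.1 kcal/mol gives -7.0 kcal/mol, 0.3 kcal/mol from the computed -6.7 kcal/mol, inside the class's margin of 1.4 kcal/mol; the nearer estimate is the class's. This step's electronic reaction energy is better taken from ωB97M-V/def2-TZVP, which on the same geometries gives -36.3 kcal/mol.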